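`C/[N+:1]([CH2-:8])=[CH:9]\C.C/[CH:4]=[CH:3]\CC#N`

What does exchanging the methyl group on C9 for an acetyl group do to the barrier and to the transition state of this ring closure with an alkene?

The single change is the group on C9: methyl in the dipole `[CH2-]/[N+](C)=C/C`, acetyl in the dipole `[CH2-]/[N+](C)=C/C(C)=O`. The alkene `C/C=C\CC#N` is common to both. The two reactions as drawn are `C/[N+:1]([CH2-:8])=[CH:9]\C.C/[CH:4]=[CH:3]\CC#N>>C[N:1]1[CH2:8][C@@H:4](C)[C@@H:3](CC#N)[C@H:9]1C` for the methyl member and `C/[N+:1]([CH2-:8])=[CH:9]\[C:5](C)=O.C/[CH:4]=[CH:3]\CC#N>>C[N:1]1[CH2:8][C@H:4](C)[C@H:3](CC#N)[C@@H:9]1[C:5](C)=O` for the acetyl member. C9 is itself a reacting atom: C9-C3 forms there, C8-C4 forms at the other end of the dipole, C3-C4 and N1-C9 each drop to a single bond, and a ring of five atoms closes. The group sits directly on an atom that takes a new bond. Two questions are open. How high is the barrier in each member? What differs between the transition states, bond by bond and charge by charge?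

For the energies, the level is ωB97M-V/def2-TZVP//B3LYP-D3(BJ)/def2-SVP in the gas phase, the energies are given in electronic energy and a barrier is counted from the separated molecules, unless something else is named. As computed, from the acetyl member to the methyl member the barrier in electronic energy above the separated molecules at ωB97M-V/def2-TZVP//B3LYP-D3(BJ)/def2-SVP in the gas phase goes down by 7.6 kcal/mol, from 4.0 kcal/mol to -3.6 kcal/mol. For what comes next, by bond order is meant the Wiberg bond order in the IAO basis, by charge the IAO charge, at B3LYP-D3(BJ)/def2-SVP.

Along the path, the transition state is early in both members. The acetyl group stands on C9. The bond to ask about now is C9-C3. How long is it in each member? In the optimised structures, C9-C3 at the transition state of the acetyl member, 2.53 Å, is shorter than that bond at the transition state of the methyl member, 2.59 Å. The other new bond is C8-C4, at the other end of the dipole. There, C8-C4 at the transition state of the methyl member, 2.45 Å, is longer than that bond at the transition state of the acetyl member, 2.21 Å. How do the two new bonds compare inside each member? Within the methyl member, C9-C3 at the transition state of the methyl member, 2.59 Å, is longer than C8-C4, 2.45 Å, and C8-C4 and C9-C3 are about equally far along at the transition state of the methyl member. Within the acetyl member, C9-C3 at the transition state of the acetyl member, 2.53 Å, is longer than C8-C4, 2.21 Å.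

Where does each step end? At the product side, the reaction energy in electronic energy between the separate, relaxed molecules of the two sides at ωB97M-V/def2-TZVP//B3LYP-D3(BJ)/def2-SVP in the gas phase for the methyl member, -77.6 kcal/mol, is lower than that for the acetyl member, -60.9 kcal/mol.

Now the charges on the four carbons that take new bonds. On C9, which bears the change, the charge on C9 at the transition state of the methyl member, -0.14 e, is more positive than that at the transition state of the acetyl member, -0.18 e. On its partner C3, the charge on C3 at the transition state of the acetyl member, -0.16 e, is more positive than that at the transition state of the methyl member, -0.20 e. On C4, at the other new bond, the charge on C4 at the transition state of the acetyl member, -0.14 e, and that at the transition state of the methyl member, -0.14 e, are about the same. That leaves C8. The calculation finds that the charge on C8 at the transition state of the acetyl member, -0.19 e, is more positive than that at the transition state of the methyl member, -0.31 e. Does the barrier go along with the charge on C8 in this pair?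

In this pair the lower barrier in electronic energy above the separated molecules at ωB97M-V/def2-TZVP//B3LYP-D3(BJ)/def2-SVP in the gas phase goes with the more negative charge on C8 at the transition state.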